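To the forecaster the first thing to weigh was what the two sides of the arrow would demand of the atoms between them. The reaction is `[H]/N=[CH:4]\[CH2:2][C:1](=O)[CH2:3]O>>[H]/N=[CH:4]\[CH2:3]O.O=[C:1]=[CH2:2]`. In the reactant, the carbonyl carbon C1 is bonded to C3, which bears the hydroxyl group, and to the methylene carbon C2, which is attached to the imine carbon C4. C3-C4 forms, C3-C1 and C2-C4 break, and C2-C1 rises to a double bond. Two bonds therefore break and one forms. The products are the imine `[H]/N=C\CO` and ketene, `C=C=O`.

The forecaster reasoned that C3 would have to bridge C1 and C4 while C2-C4 stretched. It thought a transition state with a ring of four atoms geometrically awkward. The forecaster argued that the developing ketene would need C1 and C2 to move toward a linear arrangement. It expected a tight ring to resist that motion. The forecaster assumed that the electronics would not help much for a simple hydroxymethyl carbon in flight. It concluded that the barrier should be of the sort characteristic of thermally forbidden-looking four-center shifts. The forecaster judged the net change clearly uphill since ketene should be a much poorer resting place than a saturated ketone. An uphill concerted fragmentation of this type should have a transition state resembling the products. The forecaster concluded that C2-C4 should be well extended and that C3-C4 should be already fairly short. It expected the transition state to be late along the path.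

The calculation now takes over, and the energy comes first. Barriers are counted from the minimum at the reactant end of the path; unless something else is named they are given in electronic energy, in the gas phase, at ωB97M-V/def2-TZVP//B3LYP-D3(BJ)/def2-SVP. For this step the calculation gives a barrier of 94.3 kcal/mol in electronic energy above the minimum at the reactant end of the path at ωB97M-V/def2-TZVP//B3LYP-D3(BJ)/def2-SVP in the gas phase. The blind forecast of 72.0 kcal/mol for the barrier in electronic energy above the minimum at the reactant end of the path at ωB97M-V/def2-TZVP//B3LYP-D3(BJ)/def2-SVP in the gas phase lies 22.3 kcal/mol under the calculated value. The energy balance of the whole step comes to a reaction energy of 20.4 kcal/mol in electronic energy between the minima at the two ends of the path at ωB97M-V/def2-TZVP//B3LYP-D3(BJ)/def2-SVP in the gas phase.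

The geometry can be taken one bond at a time. The new bond ends with C3-C4 measuring 1.51 Å at the product end of the path. The optimised structure has C3-C4 measuring 1.86 Å at the transition state. The forecast of 2.05 Å for C3-C4 is 0.19 Å longer than the calculated value. The bond joining the methylene carbon to the imine carbon starts with C2-C4 measuring 1.52 Å at the reactant end of the path and continues to C2-C4 measuring 1.58 Å at the transition state. The forecast of 2.25 Å for C2-C4 is 0.67 Å longer than the calculated value. The bond joining the hydroxymethyl carbon to the carbonyl carbon goes from C3-C1 measuring 1.53 Å at the reactant end of the path to C3-C1 measuring 2.42 Å at the transition state.

The electronic structure comes next, and a word on its terms is needed. Here the charges are IAO charges and the bond orders are of Wiberg's kind, in the IAO basis, at B3LYP-D3(BJ)/def2-SVP. The computed structure carries a C3-C4 bond order of 0.63 at the transition state, a C3-C1 bond order of 0.15 and a C2-C4 bond order of 0.85. The bond within the emerging ketene has a C2-C1 bond order of 1.14. The carbonyl carbon goes from a charge of 0.37 e on C1 at the reactant end of the path to a charge of 0.47 e on C1 at the transition state. The hydroxymethyl carbon goes from a charge of -0.09 e on C3 at the reactant end of the path to a charge of -0.12 e on C3 at the transition state.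

These bond orders can also be read as progress along each change. C3-C4 has covered 63% of the way to its product bond order, and C3-C1 has covered 84% of the way to its product bond order. Meanwhile C2-C4 has covered 14% of the way to its product bond order. C3-C4 is further along than C2-C4 at the transition state. The calculation assigns a synchronicity of 0.63 at the transition state. On average the three forming and breaking bonds stand at 54% of their change in bond order at the transition state. The blind forecast that the transition state would be late does not hold: this is a central transition state.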